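Let us put on the board what the forecaster could see: the drawn structures, the list of bonds that change, and the question. No energy, no length, no bond order of the calculation was in view. The reaction is `[H]/N=C/[C:8](=[CH2:5])[CH2:3][CH2:2][NH2:1]>>[H]/N=C/[C:8]([CH3:5])=[CH2:3].[NH:1]=[CH2:2]`. The reactant `[H]/N=C/C(=C)CCN` gives two products, `[H]/N=C/C(=C)C` and `C=N`.

We read the drawing together. H1 sits on N1 in the reactant and on C5 in the product, so N1-H1 breaks and C5-H1 forms. C3-C2 breaks, and that is what separates the two products. C2-N1 rises to a double bond. C3-C8 rises to a double bond as well, while C8-C5 drops to a single bond. The six reacting atoms N1, H1, C5, C8, C3 and C2 close a ring at the saddle point. The imine group on C8 stands outside that ring and is drawn the same on both sides.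

Now the reasoning from the structures alone. The forecaster reasoned from related cleavages in which an alcohol takes the place of the amine. It thought that the bond from nitrogen to hydrogen gives up its hydrogen less readily than the alcohol's does. It reasoned further that the imine set loose is less stabilised than a carbonyl group would be, so the barrier should lie above that of the alcohols. The forecaster assumed that the functional gives somewhat low values, and it guessed a barrier trimmed for that.

For the geometry, the forecaster pictured a hydrogen transfer near the middle in such a ring. It expected H1 to stand a little closer to N1 than to C5 in plain length, because bonds from nitrogen to hydrogen should be the shorter kind. For the look of the saddle point, the forecaster argued from its two guessed barriers, the forward one being the greater. It judged that H1 would be more than half transferred in terms of bond stretch, and it concluded that the transition state should be late.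

The energies are electronic energies at B3LYP-D3/TZVP in the gas phase, each side as the set optimised it, each molecule on its own: the energies and the saddle point come from the RGD1 data set, which assigned the saddle point to this reaction with a trained classifier and reports no path followed from it at a DFT level. Ours are the bond orders (Wiberg, IAO basis) and the IAO charges, at B3LYP-D3(BJ)/def2-SVP on the set's geometries.

We begin with the hydrogen, at the new bond to carbon. The optimised saddle point has C5-H1 measuring 1.43 Å at the transition state. On that distance, the forecast of 1.36 Å for C5-H1 was 0.07 Å too short, which counts as a hit. On the other side of H1 we find N1-H1 measuring 1.26 Å. The forecast of 1.30 Å for N1-H1 was 0.04 Å too long, which counts as a hit.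

The third bond of the ring that is made or lost is the carbon-carbon bond between the two fragments. There the geometry shows C3-C2 measuring 2.27 Å. The bond orders go with these lengths: we have a C5-H1 bond order of 0.38, an N1-H1 bond order of 0.51 and a C3-C2 bond order of 0.37. The three bonds that only change their order can be written beside them on the board: the analysis assigns a C2-N1 bond order of 1.50, a C3-C8 bond order of 1.46 and a C8-C5 bond order of 1.33.

How far has each bond come? Taking each one against its own change between reactant and product: C5-H1 has made 40% of its change in bond order, N1-H1 has made 45% of its change in bond order, and C3-C2 has made 61% of its change in bond order. Setting the carbon-carbon bond against each bond to hydrogen, C3-C2 is further along than C5-H1 at the transition state, and at the transition state, C3-C2 is further along than N1-H1. For the ring as a whole, the three forming and breaking bonds have made 49% of their change in bond order on average at the transition state. As for where the saddle point stands between the two sides, the blind forecast that the transition state would be late does not hold: this is a central transition state.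

That leaves the energies, which we write at the bottom of the board. The balance between the two sides comes out as an 18.1 kcal/mol reaction energy. For the way back, the data set has a reverse barrier above the separate products that comes to 27.9 kcal/mol. In the forward direction the calculation gives a 46.0 kcal/mol barrier above the reactant. On this height, the blind forecast of 46.0 kcal/mol for the barrier was exactly right, which counts as a hit.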